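As drawn, the reactant `COC(=O)C[C@H:5](C)[C:9](=O)[N:1]=[N+:3]=[N-:2]` carries an acyl azide. The carbonyl carbon C9 is bonded on one side to the stereocentre C5 and on the other to N1, the inner nitrogen of a chain that runs on through N3 to the terminal N2. C5 itself bears a hydrogen, a methyl group and a methylene group, and that methylene group leads on to a methyl ester. On the product side stand the isocyanate `COC(=O)C[C@H:5](C)[N:1]=[C:9]=O` and dinitrogen, `[N:3]#[N:2]`. Reading one side against the other, C5-N1 forms, while C5-C9 breaks and N1-N3 breaks. The stereodescriptor at C5 is written the same way on both sides.

From the structures alone, the forecaster reasoned that a secondary carbon should migrate more readily than a methyl or primary one. It reasoned that two alkyl substituents would better stabilise the electron deficiency developing at the migrating centre. The ester group was thought to be too remote to take part directly, so that its inductive pull should raise the barrier only slightly. The forecaster concluded that the barrier should lie toward the bottom of the window it thought typical of rearrangements of this kind. For the reaction energy, the forecaster argued that the very stable bond of dinitrogen and the strong cumulated isocyanate would make the step strongly exothermic. It expected the alkyl substitution on the isocyanate to change this only slightly.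

Any quoted height needs a convention, and here barriers are counted from the reactant at its lowest located minimum; unless something else is named they are given in electronic energy, in the gas phase, at ωB97M-V/def2-TZVP//B3LYP-D3(BJ)/def2-SVP. For this saddle point the calculation gives a 27.8 kcal/mol barrier in electronic energy above the reactant at its lowest located minimum at ωB97M-V/def2-TZVP//B3LYP-D3(BJ)/def2-SVP in the gas phase. The blind forecast of 27.0 kcal/mol for the barrier in electronic energy above the reactant at its lowest located minimum at ωB97M-V/def2-TZVP//B3LYP-D3(BJ)/def2-SVP in the gas phase lies 0.8 kcal/mol under the calculated value and counts as a hit. Across the whole step the computed result is a reaction energy in electronic energy between the separate, relaxed molecules of the two sides at ωB97M-V/def2-TZVP//B3LYP-D3(BJ)/def2-SVP in the gas phase that comes to -52.0 kcal/mol. On the energy balance of the two sides, the blind forecast of -45.0 kcal/mol for the reaction energy in electronic energy between the separate, relaxed molecules of the two sides at ωB97M-V/def2-TZVP//B3LYP-D3(BJ)/def2-SVP in the gas phase lies 7.0 kcal/mol over the calculated value.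

The same saddle point answers with other numbers when only the level of the energy evaluation is exchanged: keeping the structures of the saddle point and of the minima on both sides as B3LYP-D3(BJ)/def2-SVP gave them, the barrier in electronic energy above the reactant at its lowest located minimum in the gas phase is 36.1 kcal/mol at B3LYP-D3(BJ)/def2-SVP, 30.6 kcal/mol at B3LYP/6-31G(d), 30.1 kcal/mol at M06-2X/6-311+G(d,p), 41.1 kcal/mol at PBE0-D3(BJ)/def2-SVP and 27.8 kcal/mol at ωB97M-V/def2-TZVP. Against the level of the geometry itself, each shift can be stated singly. In electronic energy in the gas phase, the change from B3LYP-D3(BJ)/def2-SVP to B3LYP/6-31G(d)//B3LYP-D3(BJ)/def2-SVP lowers the barrier, counted from the reactant at its lowest located minimum, by 5.4 kcal/mol. In electronic energy in the gas phase, the change from B3LYP-D3(BJ)/def2-SVP to M06-2X/6-311+G(d,p)//B3LYP-D3(BJ)/def2-SVP lowers the barrier, counted from the reactant at its lowest located minimum, by 6.0 kcal/mol. In electronic energy in the gas phase, the change from B3LYP-D3(BJ)/def2-SVP to PBE0-D3(BJ)/def2-SVP//B3LYP-D3(BJ)/def2-SVP raises the barrier, counted from the reactant at its lowest located minimum, by 5.0 kcal/mol.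

The medium is the remaining variable. For the polar solvent, going from the gas phase to a conductor-like polarizable continuum model of acetonitrile at B3LYP-D3(BJ)/def2-SVP, in electronic energy, moves the barrier, counted from the reactant at its lowest located minimum, by 0.9 kcal/mol, which counts as about the same, and going from the gas phase to the SMD (solvation model based on density) continuum model of acetonitrile at B3LYP-D3(BJ)/def2-SVP, in electronic energy, moves the barrier, counted from the reactant at its lowest located minimum, by 0.3 kcal/mol, which counts as about the same. For the arene solvent, going from the gas phase to a conductor-like polarizable continuum model of toluene at B3LYP-D3(BJ)/def2-SVP, in electronic energy, moves the barrier, counted from the reactant at its lowest located minimum, by 0.6 kcal/mol, which counts as about the same, and going from the gas phase to the SMD (solvation model based on density) continuum model of toluene at B3LYP-D3(BJ)/def2-SVP, in electronic energy, moves the barrier, counted from the reactant at its lowest located minimum, by 0.0 kcal/mol, which counts as about the same.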